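Which bonds change in the step `C[N-:8][N+:5]#[C:9]C(F)(F)F.O=C[CH:3]=[CH2:1]>>C[N:8]1[N:5]=[C:9](C(F)(F)F)[C@@H:3](C=O)[CH2:1]1`, and how high is the barrier of its saddle point?

The ring in which the bonds change has five atoms at the saddle point: N8, N5 and C9 of the three-atom chain, with C3 and C1 of the alkene. At the saddle point, the carbonyl of the formyl group is s-cis to the reacting C3-C1 double bond. In the chain as drawn, N8 carries a methyl group and the formal negative charge, N5 carries the formal positive charge, and a triple bond joins N5 to C9, which bears the trifluoromethyl group. In the other partner, C1 is the methylene end of the carbon-carbon double bond, and C3 is the carbon that bears the formyl group. The two ends of the chain are N8 and C9, and the two ends of the alkene are C1 and C3. Which end meets which is read off the product: N8 is bonded to C1, and C9 is bonded to C3. Two bonds form, C9-C3 and N8-C1, so the chain and the alkene are joined at both ends and a ring closes. C9-N5 goes from the triple bond as drawn to a double bond, and C3-C1 drops to a single bond. N8-N5 is drawn as a single bond on both sides. All of this belongs to one step. The product, a five-membered ring, carries no formal charge. Its ring runs from N8 through N5, C9, C3 and C1 back to N8. The methyl, trifluoromethyl and formyl groups stand outside that ring as substituents, and C3 is now a stereocentre.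

Each number in a solvent rests on single points at the gas-phase geometries, in electronic energy at B3LYP-D3(BJ)/def2-SVP, and is set against the gas phase; the barrier is counted from the complex of the two partners; up to 0.5 kcal/mol counts as about the same. For this ring closure the calculation finds a barrier of 5.1 kcal/mol in the gas phase. For acetonitrile, the conductor-like model lowers the barrier by 0.6 kcal/mol; SMD lowers it by 0.4 kcal/mol: the second counts as about the same as in the gas phase. For toluene, the conductor-like model lowers the barrier by 0.3 kcal/mol; SMD lowers it by 0.2 kcal/mol: both count as about the same as in the gas phase. Between the two solvents in the conductor-like model the barrier differs by 0.3 kcal/mol, which counts as about the same. By charge is meant the IAO charge. The labelled atoms are N8 and N5 of the chain, C9 with its trifluoromethyl group, and C3 and C1 of the alkene; at them C9-C3 and N8-C1 form, C9-N5 goes from triple to double as drawn, and C3-C1 drops to a single bond. The labelled atoms bear 0.16 e less charge, whatever its sign, at the transition state than at the reactant end of the path. In every 100 steps computed alike whose labelled atoms bear over 0.10 e less charge, signs aside, at the transition state, acetonitrile in the conductor-like model lowers the barrier in 31, raises it in 33 and leaves it about the same in 36: this step belongs to the 31 with the lower barrier; in SMD acetonitrile leaves this step's barrier about the same.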